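The forecaster thought of a cyclic group transfer on seeing this reaction: `C[CH:5](C[CH:4]=[CH2:9])[CH:3](N)[NH2:7]>>C[CH:5]1C[CH:4]1[CH3:9].[H]/[N:7]=[CH:3]\N`. Let us read it forward from the structures on the board. H7 leaves N7 and lands on C9, while C5 lets go of C3 and bonds to C4. So two bonds form, C9-H7 and C4-C5, and two break, H7-N7 and C5-C3. C3 also carries a second amino group. C5 carries a methyl group, and one methylene links C5 to C4. In the drawn product, C4, C5 and that methylene make a three-membered ring, and C9 ends as a methyl group. C3-N7 rises to a double bond, and C4-C9 drops to a single bond.

We can follow the forecaster's reasoning from here. To the forecaster, a carbon shift across an alkene would be harder than a hydrogen shift, because the migrating carbon would be poorly aligned with both of its partners at once. It reasoned that the closing ring would already cost energy at the saddle point. The forecaster judged that the amino group on C3 and the new carbon-nitrogen double bond would help only modestly. The forecaster concluded that this help could not offset the ring and the carbon shift, and it guessed a figure for the barrier from there. The forecaster reasoned that the cost of the ring would build as the ring closed, and that the product would be roughly thermoneutral at best. The saddle point should therefore sit near the middle of the path. The hydrogen should stand roughly midway in its transfer, and the forecaster guessed a length for H7-N7 and for C9-H7.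

With those guesses on the board, we turn to the calculation. Any energy needs its convention: barriers are counted from the minimum at the reactant end of the path; unless something else is named they are given in electronic energy, in the gas phase, at ωB97M-V/def2-TZVP//B3LYP-D3(BJ)/def2-SVP. The calculation gives a 77.4 kcal/mol barrier in electronic energy above the minimum at the reactant end of the path at ωB97M-V/def2-TZVP//B3LYP-D3(BJ)/def2-SVP in the gas phase. The blind forecast of 62.0 kcal/mol for the barrier in electronic energy above the minimum at the reactant end of the path at ωB97M-V/def2-TZVP//B3LYP-D3(BJ)/def2-SVP in the gas phase lies 15.4 kcal/mol under the calculated value. Next on the board goes a 6.8 kcal/mol reaction energy in electronic energy between the minima at the two ends of the path at ωB97M-V/def2-TZVP//B3LYP-D3(BJ)/def2-SVP in the gas phase.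

Now let us take the hydrogen on its way from N7 to C9. At C9 we write a C9-H7 distance of 1.10 Å at the product end of the path beside a C9-H7 distance of 1.53 Å at the transition state. The forecast of 1.45 Å for C9-H7 is 0.08 Å shorter than the calculated value and counts as a hit. At N7 we write an H7-N7 distance of 1.02 Å at the reactant end of the path beside an H7-N7 distance of 1.18 Å at the transition state. The forecast of 1.30 Å for H7-N7 is 0.12 Å longer than the calculated value.

The carbons come next. For the new ring bond we have a C4-C5 distance of 1.51 Å at the product end of the path beside a C4-C5 distance of 2.01 Å at the transition state. For the other carbon-carbon bond on our list, the pair is a C5-C3 distance of 1.56 Å at the reactant end of the path and a C5-C3 distance of 2.53 Å at the transition state.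

What motion carries the molecule across the saddle point? The optimised saddle point has a single imaginary frequency of 932i cm-1. The path has a single stage. Of the stretching of the four forming and breaking bonds in the imaginary mode, C9-H7 makes up 57%, and of the stretching of the four forming and breaking bonds in the imaginary mode, H7-N7 makes up 38%. Of the stretching of the four forming and breaking bonds in the imaginary mode, C4-C5 makes up 3%, and of the stretching of the four forming and breaking bonds in the imaginary mode, C5-C3 makes up 2%.

How far has each bond come? For that question we need a convention: by bond order is meant the Wiberg bond order in the IAO basis, by charge the IAO charge, at B3LYP-D3(BJ)/def2-SVP. The two bonds being made carry a C9-H7 bond order of 0.30 at the transition state and a C4-C5 bond order of 0.47. The next two bonds on our list carry an H7-N7 bond order of 0.59 and a C5-C3 bond order of 0.25. The remaining pair on our list shows a C3-N7 bond order of 1.42 and a C4-C9 bond order of 1.39.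

Let us note two charges as well. At the alkene end the calculation pairs -0.30 e on C9 at the reactant end of the path with -0.47 e on C9 at the transition state. At the carbon that changes partners it pairs -0.11 e on C5 at the reactant end of the path with -0.24 e on C5 at the transition state.

Now we put the bonds on one scale. C9-H7 stands at 32% of its change in bond order, and C4-C5 stands at 48% of its change in bond order. H7-N7 stands at 37% of its change in bond order, and C5-C3 stands at 74% of its change in bond order. At the transition state, C5-C3 is further along than C4-C5, and at the transition state, C4-C5 is further along than C9-H7. On average the four forming and breaking bonds stand at 48% of their change in bond order at the transition state. The blind forecast that the transition state would be central holds: the saddle point is central.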